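Take the reaction as drawn: `CO[C:8](=[CH2:6])[CH-:9][N+:7](c1cccc([N+](=O)[O-])c1)=[CH2:4]>>CO[C:8]1=[CH:9][N:7](c2cccc([N+](=O)[O-])c2)[CH2:4][CH2:6]1`. What sits on the reacting atoms? Start in the middle of the chain. C9 carries one hydrogen and a formal negative charge. Its neighbour N7 carries a formal positive charge and a phenyl ring with a nitro group in the meta position, and it is double-bonded to the methylene end C4. On the other side of C9 you find C8, which bears a methoxy group and is double-bonded to the methylene end C6.

The step drawn here, read from left to right, is a 1,5-electrocyclisation of a C-vinyl azomethine ylide.

What must change to get from the left side to the right? Follow the chain C4, N7, C9, C8, C6, and you see that its two methylene ends meet: C4-C6 forms, and this closes a five-membered ring. N7-C4 drops to a single bond, C8-C6 drops to a single bond, and C9-C8 rises to a double bond. The product as drawn carries no formal charge on N7 or C9.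

The saddle point and the minima on both sides of it were optimised at B3LYP-D3(BJ)/def2-SVP in the gas phase, and every other level you meet here is a single point on those geometries. So how high is the barrier, and how far does that number differ from level to level? What follows is electronic energy at B3LYP-D3(BJ)/def2-SVP in the gas phase, with each barrier counted from the reactant at its lowest located minimum, wherever nothing else is named. The calculation puts the step at a 10.0 kcal/mol barrier above the reactant at its lowest located minimum, in electronic energy at B3LYP-D3(BJ)/def2-SVP in the gas phase. Changing the basis set gives an 8.8 kcal/mol barrier above the reactant at its lowest located minimum, in electronic energy at B3LYP-D3(BJ)/6-31G(d)//B3LYP-D3(BJ)/def2-SVP in the gas phase. Now change the functional name and return to the first basis set, and you have a 9.3 kcal/mol barrier above the reactant at its lowest located minimum, in electronic energy at PBE0-D3(BJ)/def2-SVP//B3LYP-D3(BJ)/def2-SVP in the gas phase.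

What about the reaction energies? On the same structures, the step comes with a reaction energy that comes to -44.7 kcal/mol between the reactant and the product, each at its lowest located minimum, in electronic energy at B3LYP-D3(BJ)/def2-SVP in the gas phase. The single point with the other basis set yields a reaction energy that comes to -45.6 kcal/mol between the reactant and the product, each at its lowest located minimum, in electronic energy at B3LYP-D3(BJ)/6-31G(d)//B3LYP-D3(BJ)/def2-SVP in the gas phase. The remaining single point yields a reaction energy that comes to -51.0 kcal/mol between the reactant and the product, each at its lowest located minimum, in electronic energy at PBE0-D3(BJ)/def2-SVP//B3LYP-D3(BJ)/def2-SVP in the gas phase.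

And what separates each barrier from the one at the geometry's own level? Take the basis set again: going from B3LYP-D3(BJ)/def2-SVP to B3LYP-D3(BJ)/6-31G(d)//B3LYP-D3(BJ)/def2-SVP, in electronic energy in the gas phase, lowers the barrier, counted from the reactant at its lowest located minimum, by 1.2 kcal/mol. Then take the functional name: going from B3LYP-D3(BJ)/def2-SVP to PBE0-D3(BJ)/def2-SVP//B3LYP-D3(BJ)/def2-SVP, in electronic energy in the gas phase, moves the barrier, counted from the reactant at its lowest located minimum, by 0.7 kcal/mol: the two values count as about the same.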